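`Cl[C:8]#[N+:9][O-:7].C1C[C:6](=[O:3])C1>>Cl[C:8]1=[N:9][O:7][C:6]2(CCC2)[O:3]1`

`C[C:8]#[N+:9][O-:7].C1C[C:6](=[O:3])C1>>C[C:8]1=[N:9][O:7][C:6]2(CCC2)[O:3]1`

Each of the two reactions drawn here, read from left to right, is a 1,3-dipolar cycloaddition of a nitrile oxide to a carbonyl group.

The single change between the two structures lies on C8: the chloro member has a chlorine atom there, the methyl member a methyl group. This group sits directly on a reacting atom, and C8 gains a bond in the step. Each nitrile oxide is a chain of C8, N9 and O7, with C8 triply bonded to N9, a formal positive charge on N9 and a formal negative charge on O7. The partner in both reactions is cyclobutanone, a four-membered ring ketone whose ring carbon C6 is double-bonded to O3. In both, C8-O3 forms and O7-C6 forms. C8-N9 drops to a double bond, and O3-C6 drops to a single bond. Each product is a spiro compound: C6 belongs to the four-membered ring and to a new five-membered ring of C8, N9, O7, C6 and O3, with the chlorine atom or the methyl group still on C8.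

At 1.0 kcal/mol or less a gap counts as too close to call; for either member a barrier is the height above the separated molecules; one set of geometries, from B3LYP-D3(BJ)/def2-SVP, serves both kinds of energy, and the harmonic frequencies come from there too; the numbers compared are barriers at B3LYP-D3(BJ)/def2-SVP in the gas phase; the free energies are for 298.15 K, each molecule taken as an ideal gas at 1 atm; two freely moving molecules have become one body at the saddle point, which trades translation and rotation for vibration, and the free energy counts this trade where the electronic energy does not.

In electronic energy, the chloro member has a barrier of 8.4 kcal/mol and the methyl member one of 10.7 kcal/mol: the chloro member has the lower barrier, by 2.3 kcal/mol.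

In free energy one finds a barrier of 23.3 kcal/mol for the chloro member and of 24.0 kcal/mol for the methyl member; with 0.7 kcal/mol between the two, the barriers are too close to call.

From electronic energy to free energy the chloro member's barrier moves by +14.9 kcal/mol and the methyl member's by +13.3 kcal/mol; the gap, the methyl member's barrier less the chloro member's, goes from +2.3 kcal/mol to +0.7 kcal/mol: a move of 1.6 kcal/mol.

Across 38 counted pairs of 39 reactions in this class, the sizes of the moves have these medians: 13.4 kcal/mol for a barrier, 0.6 kcal/mol for a gap; for eight of ten gaps the move is 1.4 kcal/mol or less; where the gap is called in electronic energy, in 33 pairs, the order holds in free energy in 28, turns in none and is too close to call in 5; this pair is among those counted.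

With a further pair of the class in view, the gap in electronic energy stands for the gap in free energy, give or take 1.4 kcal/mol in eight cases of ten; a single barrier is another matter: its median move, 13.4 kcal/mol, is at least twice the gap's, 0.6 kcal/mol; the 1.4 kcal/mol comes from the spread of the gaps' moves and says nothing of the error of the harmonic treatment.

The gap of this pair moves by 1.6 kcal/mol, which lies beyond the 1.4 kcal/mol that covers eight cases of ten; the pair's order, called in electronic energy, comes too close to call in free energy.

How often such an estimate holds was counted on some computed cases of the class; for further cases it may hold less often.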